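Start with the frontier orbitals of the two molecules in this step, and ask what they can tell us: `C=C[C:2]#[N+:5][O-:7].C[C:8](C1CC1)=[S:4]>>C=C[C:2]1=[N:5][O:7][C@@:8](C)(C2CC2)[S:4]1`. Here partner A is `C=C[C:2]#[N+:5][O-:7]`, which bears C2, N5 and O7, and partner B is `C[C:8](=[S:4])C1CC1`, which bears S4 and C8. Partner A has the HOMO of partner A at -6.8 eV at B3LYP-D3(BJ)/def2-SVP and the LUMO of partner A at -1.6 eV at B3LYP-D3(BJ)/def2-SVP. Partner B has the HOMO of partner B at -5.8 eV at B3LYP-D3(BJ)/def2-SVP and the LUMO of partner B at -1.8 eV at B3LYP-D3(BJ)/def2-SVP. Which occupied orbital lies nearer to an empty orbital of the other molecule? The gap from the HOMO of partner B to the LUMO of partner A at B3LYP-D3(BJ)/def2-SVP, 4.3 eV, is smaller than the gap from the HOMO of partner A to the LUMO of partner B at B3LYP-D3(BJ)/def2-SVP, 5.0 eV.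

That is a statement about the separate molecules, so the structures have to be read next. The step drawn here, read from left to right, is a 1,3-dipolar cycloaddition of a nitrile oxide to a thiocarbonyl group. Two bonds form, C2-S4 and O7-C8. C2-N5 is drawn triple on the left and double on the right, and S4-C8 is drawn double on the left and single on the right. C2 carries the vinyl group, while C8 carries a methyl group and a cyclopropyl ring. C2, N5, O7, C8 and S4 make up a ring of five atoms in the product.

What has to be known now? How far has each new bond come at the saddle point, and what does that saddle point cost? The optimised structure has lengths of 2.45 Å for C2-S4 and 2.33 Å for O7-C8 at the transition state. Lengths alone leave the bonding open, so a measure of bonding is needed. Charges are IAO charges and bond orders are Wiberg bond orders in the IAO basis, at B3LYP-D3(BJ)/def2-SVP. The bond order of O7-C8 at the transition state, 0.20, is smaller than that of C2-S4, 0.28, and the two forming bonds have made 25% of their change in bond order on average at the transition state. The bonds drawn as multiple show a bond order of 2.09 for C2-N5 and a bond order of 1.54 for S4-C8. Where on the path does this point lie? This is an early transition state, and the path runs in one stage.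

Does either partner give electrons by this stage? The calculation assigns a net charge of -0.01 e on partner A at the transition state and a net charge of 0.01 e on partner B at the transition state.

What does it cost to bend each partner into shape? Energies need a stated basis, and here what follows is free energy (harmonic, 1 atm) at ωB97M-V/def2-TZVP on geometries from B3LYP-D3(BJ)/def2-SVP in the gas phase wherever nothing else is named, with each barrier counted from the complex of the two partners. The electronic distortion energy of partner B at B3LYP-D3(BJ)/def2-SVP in the gas phase, 2.9 kcal/mol, is smaller than that of partner A, 13.9 kcal/mol. Set against that cost is an electronic interaction energy of -16.2 kcal/mol between the two distorted partners at the transition state at B3LYP-D3(BJ)/def2-SVP in the gas phase.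

How high is the step, then? The calculation arrives at a barrier in free energy (harmonic, 1 atm) above the complex of the two partners at ωB97M-V/def2-TZVP//B3LYP-D3(BJ)/def2-SVP in the gas phase that comes to 13.4 kcal/mol. And where does the step end? It ends with a -32.5 kcal/mol reaction energy in free energy (harmonic, 1 atm) between the minima at the two ends of the path at ωB97M-V/def2-TZVP//B3LYP-D3(BJ)/def2-SVP in the gas phase.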